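`Br/[CH:1]=[CH:6]/[CH:8]=[CH2:5].O=C[CH:3]=[CH2:7]>>O=C[C@H:3]1[CH2:5][CH:8]=[CH:6][C@H:1](Br)[CH2:7]1`

`Br/[CH:1]=[CH:6]/[CH:8]=[CH2:5].COC(=O)[CH:3]=[CH2:7]>>COC(=O)[C@@H:3]1[CH2:5][CH:8]=[CH:6][C@@H:1](Br)[CH2:7]1`

Taken from left to right as drawn, the one reaction is a Diels-Alder reaction and so is the other.

One group separates the two drawings: the formyl member has a formyl group where the methoxycarbonyl member has a methoxycarbonyl group, and in both it stands on C3. On the left-hand side of each reaction stand two molecules. The one they share is a diene, the open chain C1, C6, C8, C5, with bromine on C1. The other is an alkene, C3 doubly bonded to C7, with the changed group on C3. On the right-hand side stands one molecule, built around a six-membered ring of C1, C6, C8, C5, C3 and C7. For both members the right-hand side has two bonds that the left-hand side lacks: C5-C3 forms and C1-C7 forms. Double bonds are gone as well: C6-C1 drops to a single bond, C5-C8 drops to a single bond, C3-C7 drops to a single bond. C8-C6 rises to a double bond. On the left-hand side the changed group is attached directly to C3, an atom of the alkene double bond. On the right-hand side it is attached to C3 as a ring atom joined to C5 and C7, with C7 between C3 and the bromine-bearing C1.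

A reaction energy is, for both members, the difference between the separate, relaxed molecules of the two sides, left-hand side subtracted from right-hand side; which member has the lower, that is the more negative, reaction energy is said only for differences above 1.0 kcal/mol; the reaction energies compared are electronic ones, for the gas phase; structures are not part of the comparison: reactants and products are those optimised at B3LYP-D3(BJ)/def2-SVP for both levels.

At B3LYP-D3(BJ)/def2-SVP the reaction energy of the formyl member is -47.8 kcal/mol and that of the methoxycarbonyl member -49.2 kcal/mol, so that the methoxycarbonyl member lies 1.4 kcal/mol lower.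

The formyl member's reaction energy at B3LYP-D3(BJ)/def2-TZVP amounts to -40.3 kcal/mol, the methoxycarbonyl member's to -41.9 kcal/mol: a difference of 1.6 kcal/mol, and the methoxycarbonyl member lies lower.

Subtracting the formyl member's reaction energy from the methoxycarbonyl member's gives the energy of a formal exchange: the methoxycarbonyl member's reaction forwards, the formyl member's backwards.

The formyl member's reaction energy shifts by +7.5 kcal/mol between B3LYP-D3(BJ)/def2-SVP and B3LYP-D3(BJ)/def2-TZVP; the methoxycarbonyl member's shifts by +7.3 kcal/mol; the difference between the two changes by 0.2 kcal/mol, from -1.4 kcal/mol to -1.6 kcal/mol.

Within the class (3,580 counted pairs from 3,825 reactions), one reaction energy shifts by 7.7 kcal/mol and a pair's difference by 0.4 kcal/mol (median sizes); in eight pairs out of ten the difference changes by 0.9 kcal/mol at most; of 2,304 pairs with a lower member at B3LYP-D3(BJ)/def2-SVP, that member is still the lower at B3LYP-D3(BJ)/def2-TZVP in 2,049, the other one in 27, and the call is too close in 228; this pair is part of that count.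

If a further pair from the class is to be judged, the difference at B3LYP-D3(BJ)/def2-SVP is kept as the estimate at B3LYP-D3(BJ)/def2-TZVP, with 0.9 kcal/mol either way covering eight cases out of ten; in 2,049 of the 2,304 ranked pairs the lower member stays the same; one reaction energy alone shifts by 7.7 kcal/mol in the median, at least double the 0.4 kcal/mol of a difference; what is measured is the change of level, not the error of either level.

This pair: a change of 0.2 kcal/mol in the difference, within the 0.9 kcal/mol that covers eight pairs in ten; and the methoxycarbonyl member keeps the lower reaction energy from B3LYP-D3(BJ)/def2-SVP to B3LYP-D3(BJ)/def2-TZVP.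

How often such an estimate holds was counted on some computed cases of the class; for further cases it may hold less often.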